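`CC(C)C/[N:3]=[C:9](\C)[N:4]=[N+:7]=[N-:2]`

The reactant carries an isobutyl group on N3, attached through its methylene carbon, and a methyl group on C9. N3 and C9 are joined by a double bond, and C9 also bears N4, the inner nitrogen of an azide group. As drawn, the methyl group and the isobutyl group stand on the same side of that double bond, which places the azide group opposite the isobutyl group. The whole step is `CC(C)C/[N:3]=[C:9](\C)[N:4]=[N+:7]=[N-:2]>>CC(C)C[n:3]1[c:9](C)[n:4][n:7][n:2]1`. From N4 the azide group runs on to N7 and ends at N2, with a formal positive charge on N7 and a formal negative charge on N2. N3 has a lone pair as drawn, and N2 is the terminal atom of the chain. Five atoms thus lie in a row: N3, C9, N4, N7, N2. The two carbon substituents stand outside this row and keep their bonds through the step. Nothing leaves and nothing enters, so the product is an isomer of the reactant. The one new connection is N3-N2, which closes the row on itself. The product is a tetrazole: its ring has five members, one carbon and four nitrogens, and it bears the methyl group on the carbon and the isobutyl group on a nitrogen next to that carbon. Its drawing has no formal charges, so the separated charges of the azide group are gone. At C9 the double bond changes partner: C9-N4 rises to a double bond, and N3-C9 drops to a single bond. N3 ends with three neighbours: the methylene carbon, C9 and N2. One saddle point connects the two structures, and the question is the height of its barrier.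

No structure was relaxed in a solvent: each number there rests on single points at the gas-phase geometries and is set against the gas phase; energies are electronic, at B3LYP-D3(BJ)/def2-SVP, the barrier counted from the minimum at the reactant end of the path; 0.5 kcal/mol or less counts as about the same. The calculation gives this step a barrier of 13.7 kcal/mol in the gas phase. For acetonitrile, the conductor-like model lowers the barrier by 1.0 kcal/mol; SMD lowers it by 1.6 kcal/mol. For toluene, the conductor-like model lowers the barrier by 0.5 kcal/mol; SMD lowers it by 1.0 kcal/mol: the first counts as about the same as in the gas phase. In the conductor-like model the barrier comes out about the same in acetonitrile and in toluene: 0.5 kcal/mol apart. By charge is meant the IAO charge. The labelled atoms are the imine nitrogen N3, the carbon C9 and the azide nitrogens N4, N7 and N2; at them N3-N2 forms, C9-N4 rises to a double bond, N3-C9 and N4-N7 drop to single bonds and N7-N2 changes its bond order. The labelled atoms bear 0.25 e less charge, whatever its sign, at the transition state than at the reactant end of the path. In every 100 steps computed alike whose labelled atoms bear over 0.10 e less charge, signs aside, at the transition state, acetonitrile in the conductor-like model lowers the barrier in 31, raises it in 33 and leaves it about the same in 36: this step belongs to the 31 with the lower barrier; in SMD acetonitrile lowers this step's barrier.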